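The forecaster's first thought on seeing the structures was a practical one: which bonds should change, and what should the acid group do? This is the drawing: `O(C)C1=CC(=O)c2n(c(c([CH:2]=[O:8])c2C1=O)C)C.C1CC[N:3]([C:10]2CCOC[CH:1]=2)[C@@H]1[C:7](=O)[OH:4]>>C1/[N+:3]([C@@H](CC1)[C:7](=O)[O-:4])=[C:10]1\[C@H:1]([C@H:2](c2c3C(C(OC)=CC(c3n(C)c2C)=O)=O)[OH:8])COCC1`. The drawing shows an addition of a proline enamine to an aldehyde.

Read the structures as any chemist would. In the reactants, C2 is double-bonded to O8, C1 is double-bonded to C10, C10 carries N3, and H4 sits on O4. In the product, C2-C1 is a new bond. The former H4 is bonded to O8, and H4-O4 is lost. C2-O8 falls to a single bond, C10-C1 becomes a single bond, and N3-C10 rises to a double bond. N3 carries a positive charge and O4 a negative one.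

The forecaster reasoned that C1 would attack C2 while the acid would pass H4 to O8. It judged that the two events should belong to one step. The forecaster argued that charge separation in the gas phase would be costly, so that the proton should move substantially as negative charge builds on O8. It pictured H4 roughly between the two oxygens. It expected the acid oxygen-hydrogen bond to be clearly stretched. The forecaster reasoned that the proton should remain a little closer to O4, because the carboxyl group would remain acidic and the alkoxide only partly formed.

For the height of the barrier, the forecaster weighed two sets of effects. It expected the pyrrole nitrogen to donate into the carbonyl and make the aldehyde a weaker target, although the fused quinone should withdraw some of that density. The forecaster assumed that the flanking methyl group and the quinone carbonyl would hinder the approach of the enamine. Those effects should raise the barrier. The forecaster reasoned that the electron-rich enamine should work against them. It also thought that weak contacts and dispersion attraction between the partners should offset much of the intrinsic climb. The forecaster concluded that the barrier should come out positive but held down by that attraction.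

Now the calculation. Behind both geometries and energies stands a neural network potential named OrbMol v2. Gas-phase electronic energy is meant, counted from the isolated molecules.

The step comes with a barrier of 3.1 kcal/mol. The blind guess of 6.0 kcal/mol for the barrier ended up 2.9 kcal/mol too high. Setting the two sides against each other gives a reaction energy of -10.0 kcal/mol between the isolated, relaxed molecules of the two sides. The barrier comes from a single starting conformer.

Next, the bonds themselves. GFN2-xTB supplied the bond orders, of Wiberg's kind. The carbon-carbon link shows C2-C1 of length 1.95 Å at the transition state, which compares with a C2-C1 distance of 1.58 Å at the path's product end. The saddle point carries a bond order of 0.46 for C2-C1 in the transition state. Around the two carbons, the same structure has a bond order of 1.30 for C10-C1 and a bond order of 1.40 for N3-C10. On the carbonyl and the acid group, the saddle point has a bond order of 1.37 for C2-O8 and a bond order of 1.27 for O4-C7.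

That leaves the proton. For the two oxygen-hydrogen bonds in their finished forms, the computation finds H4-O4 measuring 0.98 Å at the start of the path and an O8-H4 distance of 0.99 Å at the product end of the path. On the side of the aldehyde oxygen, the optimised saddle point shows a bond order of 0.23 for O8-H4 in the transition state and an O8-H4 distance of 1.39 Å at the saddle. The forecast of 1.28 Å for O8-H4 ended up 0.11 Å too short. On the side of the acid oxygen, the same structure shows a bond order of 0.60 for H4-O4 and an H4-O4 distance of 1.08 Å at the transition state. The guess of 1.16 Å for H4-O4 lay 0.08 Å too long. The potential was fitted to ωB97M-V/def2-TZVPD. The energy of the saddle point was lowered by three tenths of a kcal/mol, to match DFT on similar steps. The electronic energies contain no zero-point energy, and a hydrogen moves in this step.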